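Which bonds have to be made and broken when these two molecules join?

The bonds to make and to break lie between the labelled atoms of the reaction as drawn: `O=C1CC[N+:4](=[CH2:6])[N-:7]1.Clc1cccc(C[C:3]#[CH:9])c1>>O=C1CC[N:4]2[CH2:6][C:3](Cc3cccc(Cl)c3)=[CH:9][N:7]12`. The step drawn here, read from left to right, is a 1,3-dipolar cycloaddition of an azomethine imine to an alkyne.

New on the product side are two bonds, C6-C3 and N7-C9. No link between two atoms is gone outright: what each partner gives up is one bond of a multiple bond. C6-N4, drawn double on the left, drops to a single bond, and C3-C9, drawn triple on the left, is drawn double on the right.

The left-hand molecule is built on a five-membered ring of two adjacent nitrogens, two methylene carbons and a carbonyl carbon. In that ring, N7 bears the formal negative charge and is bonded to the carbonyl carbon, while N4 bears the formal positive charge and is bonded to a ring methylene. Outside the ring, N4 carries C6, a methylene end with two hydrogens. The right-hand molecule is a terminal alkyne: C9 carries one hydrogen, and C3 carries a methylene group that links it to a benzene ring with a chlorine meta to that link.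

The product is a bicyclic molecule of two five-membered rings that share the nitrogen-nitrogen bond. Neither nitrogen bears a formal charge on the right, and N7 has three neighbours there: the carbonyl carbon, N4 and C9. C3 is bonded to C6, C9 and the benzylic methylene, and C9 to C3, N7 and its hydrogen.

A reaction energy is the difference between the separate, relaxed molecules of the two sides; electronic energies in the gas phase are used throughout; the geometries come from B3LYP-D3(BJ)/def2-SVP and stay the same at both levels. For this step the calculation gives a reaction energy of -62.6 kcal/mol at B3LYP-D3(BJ)/def2-SVP and of -53.1 kcal/mol at B3LYP-D3(BJ)/def2-TZVP: a shift of +9.5 kcal/mol. Over 448 counted steps of this class, the shift has a median of +9.2 kcal/mol, eight of ten from +8.2 kcal/mol to +10.2 kcal/mol; this step is among those counted and lies inside that span. On a further step of the class, the estimate of the reaction energy at B3LYP-D3(BJ)/def2-TZVP is the value at B3LYP-D3(BJ)/def2-SVP plus 9.2 kcal/mol, usually to within 1.0 kcal/mol, that span's farthest reach from its median; the margin tells how well the one level can stand in for the other in this class, not how accurate either is. This step by the rule: -62.6 kcal/mol plus 9.2 kcal/mol comes to -53.4 kcal/mol; the value computed at B3LYP-D3(BJ)/def2-TZVP is -53.1 kcal/mol; the two values lie 0.3 kcal/mol apart, inside the margin; taken over unchanged, the value at B3LYP-D3(BJ)/def2-SVP would lie 9.5 kcal/mol from the one at B3LYP-D3(BJ)/def2-TZVP.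

How often such an estimate holds was counted on some computed cases of the class; for further cases it may hold less often.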